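`CC(=O)O[CH:3]=[CH2:7].N#Cc1cccc([C:6](=[O:10])[O:4][OH:9])c1>>CC(=O)O[C@H:3]1[CH2:7][O:9]1.N#Cc1cccc([C:6]([OH:10])=[O:4])c1`

`FC(F)(F)C(F)(F)[CH:3]=[CH2:7].N#Cc1cccc([C:6](=[O:10])[O:4][OH:9])c1>>FC(F)(F)C(F)(F)[C@H:3]1[CH2:7][O:9]1.N#Cc1cccc([C:6]([OH:10])=[O:4])c1`

As drawn, from left to right, either reaction is an epoxidation of an alkene by a peracid (the Prilezhaev reaction).

The acetoxy member and the pentafluoroethyl member share the oxidant `N#Cc1cccc([C:6](=[O:10])[O:4][OH:9])c1`, a benzene ring that carries a cyano group and, meta to it, a peroxy acid group. In that group the ring is bonded to the carbonyl carbon C6, which holds the carbonyl oxygen O10 and the peroxide oxygen O4; O4 is bonded to O9, and O9 bears H9. Each alkene has a double bond between C3 and C7, with C7 as the methylene end. The same bonds change in both members. C7-O9 and C3-O9 form, H9-O10 forms, and O9-O4 and O9-H9 break. C7-C3 drops to a single bond, O4-C6 rises to a double bond, and C6-O10 drops to a single bond.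

The one group that is changed sits on C3, an atom that gains a bond to O9. In the acetoxy member, the alkene `[CH2:7]=[CH:3]OC(C)=O` is vinyl acetate, with the acetoxy group bonded to C3 through its ester oxygen. In the pentafluoroethyl member, the alkene `[CH2:7]=[CH:3]C(F)(F)C(F)(F)F` has the pentafluoroethyl group bonded to C3 through a carbon that bears two fluorines and a trifluoromethyl group. The acetoxy member gives the epoxide `CC(=O)O[C@H:3]1[CH2:7][O:9]1`, and the pentafluoroethyl member gives the epoxide `FC(F)(F)C(F)(F)[C@H:3]1[CH2:7][O:9]1`. Each epoxide is a three-membered ring of two carbons and an oxygen. The peracid ends as the carboxylic acid `N#Cc1cccc([C:6](=[O:4])[OH:10])c1`, in which O10 carries the former H9 and O4 is the carbonyl oxygen.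

All barriers here come from one level, B3LYP-D3(BJ)/def2-SVP, in the gas phase; at 1.0 kcal/mol or less a gap counts as too close to call; the geometries come from B3LYP-D3(BJ)/def2-SVP for both kinds of energy, the harmonic frequencies from the same level; the zero of both barriers is the separated molecules; the zero-point-corrected energy is the electronic energy plus the zero-point energy of the harmonic vibrations.

For the acetoxy member the barrier in electronic energy is 9.3 kcal/mol, for the pentafluoroethyl member it is 15.7 kcal/mol: the two lie 6.4 kcal/mol apart, and the acetoxy member has the lower barrier.

In the zero-point-corrected energy, the acetoxy member has a barrier of 9.4 kcal/mol and the pentafluoroethyl member one of 15.2 kcal/mol; the gap is 5.8 kcal/mol, and the lower barrier is the acetoxy member's.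

With the change of the kind of energy the acetoxy member's barrier moves by +0.1 kcal/mol and the pentafluoroethyl member's by -0.5 kcal/mol; with its sign, as the pentafluoroethyl member's barrier less the acetoxy member's, the gap reads +6.4 kcal/mol and then +5.8 kcal/mol: a move of 0.6 kcal/mol.

Among 551 counted pairs that 404 reactions of the class form, by size, the median move is 0.2 kcal/mol for a barrier and 0.1 kcal/mol for a gap, and eight gaps of ten move by 0.3 kcal/mol or less; counted over the 390 pairs whose gap is called in electronic energy: the same order in the zero-point-corrected energy in 380, the other order in none, too close to call in 10; this pair is one of those counted.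

When a further pair of the class is taken up, take the gap in electronic energy as the estimate of the gap in the zero-point-corrected energy, usually to within 0.3 kcal/mol; the barriers themselves move at least twice as far: 0.2 kcal/mol in the median against 0.1 kcal/mol; none of these numbers says how accurate the harmonic treatment is.

Here the gap moves by 0.6 kcal/mol and so lies beyond the 0.3 kcal/mol that eight of ten keep; the order of the two holds, with the acetoxy member the lower in electronic energy as in the zero-point-corrected energy.

How often such an estimate holds was counted on some computed cases of the class; for further cases it may hold less often.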